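`CC(C)(C)/[CH:1]=[N+:8](/C)[O-:4].FC(F)(F)[CH:5]=[CH2:9]`

Five atoms make up the ring in which the bonds change: C1, N8 and O4 in one partner, C5 and C9 in the other. The step as drawn is `CC(C)(C)/[CH:1]=[N+:8](/C)[O-:4].FC(F)(F)[CH:5]=[CH2:9]>>CC(C)(C)[C@H:1]1[N:8](C)[O:4][CH2:9][C@H:5]1C(F)(F)F`. The step drawn here, read from left to right, is a 1,3-dipolar cycloaddition of a nitrone to an alkene. In the left-hand partner, C1 carries a hydrogen and the tert-butyl group and is doubly bonded to N8. N8 carries the methyl group and O4, and the drawing puts a formal positive charge on N8 and a formal negative charge on O4. In the second partner, C5 carries a hydrogen and the trifluoromethyl group, C9 is the methylene end, and the two are doubly bonded. Two bonds form: C1-C5 joins the carbon of the left-hand partner to the carbon bearing the trifluoromethyl group, and O4-C9 joins the oxygen to the methylene end. C1-N8 drops to a single bond, and C5-C9 drops to a single bond. The product as drawn holds a ring of five atoms, read around as C1, N8, O4, C9, C5. Its formal charges are gone, and C1 and C5 are now stereocentres. The transition state of this path is the exo one, with the trifluoromethyl group as the reference group.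

Two conventions hold from here on. The setting, unless another is named: electronic energy, B3LYP-D3(BJ)/def2-SVP, the gas phase, with a barrier measured from the complex of the two partners. By bond order is meant the Wiberg bond order in the IAO basis. The atoms to look at are C1 and C5, and O4 and C9. 24% into the stretch of the path in which the bonds change, the electronic energy at B3LYP-D3(BJ)/def2-SVP in the gas phase stands at 13.5 kcal/mol above the complex of the two partners; C1-C5 is 2.67 Å long (bond order 0.09), O4-C9 is 2.37 Å long (0.13). Where does the transition state lie on the path? The transition state comes at 54% of the stretch of the path in which the bonds change. How high does it stand? The calculation gives a barrier of 20.2 kcal/mol at B3LYP-D3(BJ)/def2-SVP in the gas phase, in electronic energy, above the complex of the two partners. Beside it stands a barrier of 24.5 kcal/mol at ωB97M-V/def2-TZVP//B3LYP-D3(BJ)/def2-SVP in the gas phase, in electronic energy, above the complex of the two partners. How far have the two forming bonds come at that point? At the transition state the two forming bonds stand, on average, at 39% of their change in bond order; under 40% counts as early and over 60% as late, so it is early; the per cent of the stretch measures something else, the place on the way. Along the path the bonds change in one stage. Beyond the transition state, the atoms to look at are again C1 and C5, and O4 and C9. 74% into the stretch of the path in which the bonds change, the electronic energy at B3LYP-D3(BJ)/def2-SVP in the gas phase stands at 13.9 kcal/mol above the complex of the two partners; C1-C5 is 2.08 Å long (bond order 0.63), O4-C9 is 1.77 Å long (0.70). At 74% of that stretch the path is not yet at its end: the energy there lies 33.0 kcal/mol above the minimum at the product end of the path. The step as a whole comes out with a reaction energy of -19.1 kcal/mol at B3LYP-D3(BJ)/def2-SVP in the gas phase, in electronic energy, between the minima at the two ends of the path.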